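What is the barrier of this step, and which numbers can carry that name for one and the same saddle point?

Six atoms form the ring in which the bonds change, and the reaction as drawn shows them: `Cl[C:8]([CH:5]=[CH2:3])=[CH2:9].FC(F)[CH:1]=[O:2]>>FC(F)[C@@H:1]1[CH2:3][CH:5]=[C:8](Cl)[CH2:9][O:2]1`. As drawn, from left to right, this step is a hetero-Diels-Alder reaction of a diene with a heterodienophile. Going round the ring, the atoms are C1, O2, C9, C8, C5 and C3. C1 is the aldehyde carbon and bears the difluoromethyl group, and O2 is its oxygen. C3 and C9 are the two methylene ends of the diene, and chlorine stands on C8. Two bonds form: C3-C1 is a new bond on one side of the ring and C9-O2 is a new bond on the other. In the same step, C1-O2 drops to a single bond, C3-C5 drops to a single bond, C8-C9 drops to a single bond, and C5-C8 rises to a double bond. The transition state is exo, with the difluoromethyl group as the reference group.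

How high does this saddle point stand? From which starting point is that height counted? How does the number move when the same structures go to another level?

Unless something else is named, an energy here is an electronic energy at ωB97M-V/def2-TZVP on geometries from B3LYP-D3(BJ)/def2-SVP in the gas phase and a barrier is counted from the separated molecules. The calculation assigns the step a 21.6 kcal/mol barrier at ωB97M-V/def2-TZVP//B3LYP-D3(BJ)/def2-SVP in the gas phase, in electronic energy, above the separated molecules.

A second starting point lies on the path itself: the complex of the two partners, the minimum at the reactant end. That minimum carries a 21.7 kcal/mol barrier at ωB97M-V/def2-TZVP//B3LYP-D3(BJ)/def2-SVP in the gas phase, in electronic energy, above the complex of the two partners. How far apart do the two zeros lie at the level of the geometry? Counted from the complex of the two partners the barrier in electronic energy at B3LYP-D3(BJ)/def2-SVP in the gas phase is 2.6 kcal/mol higher than counted from the separated molecules. Keep basis-set superposition in mind: with a double-zeta basis, partners that sit close use each other's basis functions, so the complex and the saddle point both come out a few kcal/mol too low relative to the separated molecules.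

Now the structures stay fixed and the level alone changes. What does each level give for the barrier? Keeping the structures of the saddle point and of the minima on both sides as B3LYP-D3(BJ)/def2-SVP gave them, the barrier in electronic energy above the separated molecules in the gas phase is 15.0 kcal/mol at B3LYP-D3(BJ)/def2-SVP, 19.5 kcal/mol at B3LYP-D3(BJ)/def2-TZVP, 16.1 kcal/mol at M06-2X/6-31G(d), 13.3 kcal/mol at PBE0-D3(BJ)/def2-SVP and 21.6 kcal/mol at ωB97M-V/def2-TZVP. The geometry's own level is the reference for each shift. Taking the first comparison, in electronic energy in the gas phase, the change from B3LYP-D3(BJ)/def2-SVP to B3LYP-D3(BJ)/def2-TZVP//B3LYP-D3(BJ)/def2-SVP raises the barrier, counted from the separated molecules, by 4.5 kcal/mol. For the second, in electronic energy in the gas phase, the change from B3LYP-D3(BJ)/def2-SVP to M06-2X/6-31G(d)//B3LYP-D3(BJ)/def2-SVP raises the barrier, counted from the separated molecules, by 1.1 kcal/mol. For the third, in electronic energy in the gas phase, the change from B3LYP-D3(BJ)/def2-SVP to PBE0-D3(BJ)/def2-SVP//B3LYP-D3(BJ)/def2-SVP lowers the barrier, counted from the separated molecules, by 1.7 kcal/mol.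

Last comes the far end of the path, the product `FC(F)[C@@H]1CC=C(Cl)CO1`. The path has a reaction energy of -31.2 kcal/mol at B3LYP-D3(BJ)/def2-SVP in the gas phase, in electronic energy, between the minima at the two ends of the path. The step has a reaction energy of -32.6 kcal/mol at ωB97M-V/def2-TZVP//B3LYP-D3(BJ)/def2-SVP in the gas phase, in electronic energy, between the minima at the two ends of the path.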